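`C[Si:1](C)(C)[CH2:8][C:9](c1ccoc1)=[O:2]>>C[Si:1](C)(C)[O:2][C:9](c1ccoc1)=[CH2:8]`

`C[Si:1](C)(C)[CH2:8][C:9](C1CC1)=[O:2]>>C[Si:1](C)(C)[O:2][C:9](C1CC1)=[CH2:8]`

The two reactions drawn here belong to one class: read from left to right, each is a 1,3-shift of a silyl group from carbon to oxygen.

In the 3-furyl member and the cyclopropyl member alike, the working end of the molecule is the same: a silicon, Si1, carrying three methyl groups, is bonded to the methylene carbon C8, which is bonded to the carbonyl carbon C9, and C9 carries the carbonyl oxygen O2. Each starting material is thus a ketone with a trimethylsilylmethyl group on one side of the carbonyl. On the bench drawing, the silicon walks from carbon to oxygen: the Si1-O2 bond forms and the Si1-C8 bond breaks. C8-C9 rises to a double bond, and C9-O2 drops to a single bond. The one group that is changed sits on C9. C9 holds no bond to silicon at either end of the reaction, and it stands next to both C8 and O2, the two atoms that trade the silicon. The 3-furyl group is a five-membered ring of four carbons and one oxygen, attached at a ring carbon that is not bonded to the ring oxygen. The cyclopropyl group is a three-membered ring of carbons. The products are silyl enol ethers, each with a methylene end.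

Gaps of 1.0 kcal/mol or less are left uncalled; the numbers compared are electronic energies in the gas phase; the zero of both barriers is the reactant at its lowest located minimum; each structure is the one optimised at B3LYP-D3(BJ)/def2-SVP, whatever the level of its energy.

The barriers at B3LYP/def2-SVP are 32.5 kcal/mol for the 3-furyl member and 33.8 kcal/mol for the cyclopropyl member; the 3-furyl member's is the lower by 1.3 kcal/mol.

At B3LYP-D3(BJ)/def2-SVP one finds a barrier of 33.6 kcal/mol for the 3-furyl member and of 34.1 kcal/mol for the cyclopropyl member, a gap of 0.5 kcal/mol: too close to call.

Set against B3LYP/def2-SVP, B3LYP-D3(BJ)/def2-SVP moves the 3-furyl member's barrier by +1.1 kcal/mol and the cyclopropyl member's by +0.3 kcal/mol; the gap between the two, counted as the cyclopropyl member's barrier less the 3-furyl member's, changes from +1.3 kcal/mol to +0.5 kcal/mol, by 0.8 kcal/mol.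

Among 196 counted pairs that 185 reactions of the class form, the median size of a barrier's move is 0.7 kcal/mol, that of a gap's move 0.5 kcal/mol; 1.2 kcal/mol or less holds for eight of ten gaps; counted over the 139 pairs whose gap is called at B3LYP/def2-SVP: the same order at B3LYP-D3(BJ)/def2-SVP in 109, the other order in 2, too close to call in 28; the count holds this pair too.

Should a further pair of this class come up, the gap at B3LYP/def2-SVP stands for the gap at B3LYP-D3(BJ)/def2-SVP, give or take 1.2 kcal/mol in eight cases of ten; a single barrier moves further, though by less than twice as much: 0.7 kcal/mol in the median against 0.5 kcal/mol; how true either level is lies outside these numbers.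

The gap of this pair moves by 0.8 kcal/mol, which lies within the 1.2 kcal/mol of eight in ten; the pair's order, called at B3LYP/def2-SVP, comes too close to call at B3LYP-D3(BJ)/def2-SVP.

How often such an estimate holds was counted on some computed cases of the class; for further cases it may hold less often.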